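`C[C:8](=O)[CH:9](C[C:3](O)=[O:1])[OH:5]>>C[C:8](=O)[C:3](O)(C[CH:9]=[O:5])[OH:1]`

Of the three places on the path, is the carbonyl carbon of the migrating acetyl group most negative at the transition state?

The reactant `C[C:8](=O)[CH:9](C[C:3](O)=[O:1])[OH:5]` carries an acetyl group on a carbinol carbon, which a methylene group joins to a carboxylic acid. The product `C[C:8](=O)[C:3](O)(C[CH:9]=[O:5])[OH:1]` has the acetyl group on the former acid carbon, now a diol carbon, and an aldehyde at the other end. C3-C8 and O1-H5 form; C8-C9 and O5-H5 break.

Reactant end of the path, transition state, product end: in that order, the named atoms' IAO charges, at B3LYP-D3(BJ)/def2-SVP, in e: C8 0.37, 0.22, 0.37; C9 0.06, 0.17, 0.28; O5 -0.55, -0.48, -0.39; H5 0.34, 0.34, 0.34; O1 -0.47, -0.47, -0.55; C3 0.54, 0.47, 0.38. For the acetyl carbonyl carbon, which bears the methyl group, the calculation finds that C8 is more negative at the transition state than at either end of the path: by 0.15 e than at the reactant end, by 0.15 e than at the product end. C9 is the carbinol carbon of the reactant and the aldehyde carbon of the product, and among the named atoms C9 has become more positive by 0.11 e on the way to the transition state, more than any other.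

Once more in the order reactant end of the path, transition state, product end, the bonds that change have these Wiberg orders (IAO basis, at B3LYP-D3(BJ)/def2-SVP): C3-C8 0.00, 0.29, 0.89; O1-H5 0.05, 0.60, 0.78; C8-C9 0.93, 0.32, 0.00; O5-H5 0.81, 0.25, 0.09; C9-O5 0.99, 1.49, 1.86; C3-O1 1.73, 1.23, 0.98. O5-H5 is the hydroxyl bond on the carbinol carbon, C3-C8 the link of the acetyl group to the acid carbon, and of the bonds that form or break, O5-H5, which breaks, has come furthest at the transition state, 77% of its change in bond order, and C3-C8, which forms, least, 33%. The reacting atoms lie in a ring of six atoms at the transition state. Over the bonds that form or break (C3-C8, O1-H5, C8-C9 and O5-H5), and not over those that only change their order, the synchronicity at the transition state comes to 0.84; at 1 all of them would have gone through the same share of their change in bond order. The Wiberg orders of an atom's own changing bonds, summed at the reactant end of the path, then at the transition state, then at the product end: C8 (C3-C8 and C8-C9): 0.93, 0.61, 0.89, with its lowest value at the transition state; C9 (C8-C9 and C9-O5): 1.92, 1.81, 1.86, with a value at the transition state that is neither its lowest nor its highest by as much as 0.10. Where a labelled atom with two or more changing bonds is more negative at the transition state than at either end of the path, the sum of these bonds' orders is lowest at the transition state, by 0.10 or more against both ends, in 95 of every 100 such atoms in the steps computed for this set as this one was, neither lowest nor highest by that much in 5, and highest in 0; C8 belongs to the 95 with the lowest sum at the transition state. For the transfer of the acetyl group and of H5 in the same step, the computed path shows a 76.1 kcal/mol barrier in electronic energy above the minimum at the reactant end of the path at ωB97M-V/def2-TZVP//B3LYP-D3(BJ)/def2-SVP in the gas phase.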